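The bonds to be made in `C=CC[N+:2](=[CH2:9])[O-:7].COC[CH:6]=[CH2:1]>>C=CC[N:2]1[CH2:9][CH2:1][C@H:6](COC)[O:7]1` are C9-C1 and O7-C6, and none breaks as drawn. The reactant `C=CC[N+:2](=[CH2:9])[O-:7]` is a nitrone: N2 carries an allyl group, a double bond to the methylene carbon C9 and a single bond to O7, with a formal positive charge on N2 and a formal negative charge on O7. The partner `[CH2:1]=[CH:6]COC` is an allyl methyl ether: its double bond joins the terminal methylene carbon C1 to C6, and C6 carries the methoxymethyl group. Reading the labels across the arrow gives the connectivity. The terminal carbon C9 of the nitrone bonds to the terminal carbon C1 of the alkene, and the oxygen O7 bonds to the substituted carbon C6. C9-N2 drops to a single bond, and C1-C6 drops to a single bond. Both formal charges are gone in the product `C=CC[N:2]1[CH2:9][CH2:1][C@H:6](COC)[O:7]1`, an isoxazolidine, whose five-membered ring runs from N2 through C9, C1, C6 and O7 back to N2. C6 is now a stereocentre and keeps the methoxymethyl group; N2 keeps the allyl group, whose double bond takes no part in the step. Both new bonds belong to this one step, with one saddle point between the complex of the two partners and the product. At that transition state the reacting atoms form a ring of five atoms, and its shape is endo. How high is that saddle point?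

Each number in a solvent rests on single points at the gas-phase geometries, in electronic energy at B3LYP-D3(BJ)/def2-SVP, and is set against the gas phase; the barrier is counted from the complex of the two partners; up to 0.5 kcal/mol counts as about the same. The calculation finds a barrier of 12.2 kcal/mol in the gas phase for this step. The conductor-like model raises the barrier by 0.5 kcal/mol in acetonitrile and raises it by 0.2 kcal/mol in toluene: both count as about the same as in the gas phase. SMD lowers the barrier by 0.3 kcal/mol in acetonitrile and lowers it by 0.3 kcal/mol in toluene: both count as about the same as in the gas phase. For acetonitrile SMD leaves the barrier 0.8 kcal/mol below the conductor-like model's, the larger of the two gaps between the models. By charge is meant the IAO charge. The labelled atoms are N2, C9 and O7 of the nitrone and C1 and C6 of the alkene: C9-C1 forms, O7-C6 forms, C9-N2 drops to a single bond, and C1-C6 drops to a single bond. At the transition state the labelled atoms bear 0.27 e less charge, signs aside, than at the reactant end of the path. Of every 100 steps computed alike whose labelled atoms bear over 0.10 e less charge, signs aside, at the transition state, acetonitrile in the conductor-like model lowers the barrier in 31, leaves it about the same in 36 and raises it in 33: this step is one of the 36 with about the same barrier; in SMD acetonitrile leaves this step's barrier about the same.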